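`[H]/N=[CH:9]\[CH2:7][N:6]=[C:5]=O`

Look at the ring in which the bonds change: four atoms, C5, N6, C9 and C7. In the reactant `[H]/N=[CH:9]\[CH2:7][N:6]=[C:5]=O` you find C7 bonded to N6 and to C9, and N6 bonded to C5 of the isocyanate group. In the product `[H]/N=[CH:9]\[N:6]1[C:5](=O)[CH2:7]1` a three-membered ring holds N6, C5 and C7, and the imine carbon C9 sits on N6. What must change between the two pictures? C7-C5 forms, C9-N6 forms, and C7-C9 breaks.

Now make one change. In `[H]/N=[C:9](/C)[CH2:7][N:6]=[C:5]=O` a methyl group stands on C9 where the other member carries hydrogen. Where does that sit? Directly on a reacting atom, the one that gives up its bond to C7 and takes one to N6. How high is each barrier, and what does the methyl group do to it? What does it do to the bonds and charges around C9?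

For the energies, what follows is electronic energy at B3LYP-D3/TZVP in the gas phase wherever nothing else is named, with each barrier counted from the reactant as the data set optimised it on its own. The energies are the RGD1 data set's own, at B3LYP-D3/TZVP; the set assigned each saddle point to its reaction with a trained classifier and reports no path followed from any of them at a DFT level; bond orders and charges are ours, at B3LYP-D3(BJ)/def2-SVP on the data set's geometries. On the barrier, from the hydrogen member to the methyl member the barrier in electronic energy at B3LYP-D3/TZVP in the gas phase (above the reactant as the data set optimised it on its own) goes up by 1.7 kcal/mol, from 94.0 kcal/mol to 95.7 kcal/mol.

Turn to the two saddle points, and note that the bond orders are of Wiberg's kind, in the IAO basis and the charges are IAO charges, at B3LYP-D3(BJ)/def2-SVP on the data set's geometries. The group stands on C9. The bonds to ask about are those at C9, each set against the ring closure C7-C5. For hydrogen, at the transition state of the hydrogen member, C9-N6 is less advanced than C7-C5, and C7-C5 is further along than C7-C9 at the transition state of the hydrogen member. For methyl, at the transition state of the methyl member, C9-N6 is less advanced than C7-C5, and C7-C5 is further along than C7-C9 at the transition state of the methyl member. How do the two bonds at C9 stand to each other in that member? Here at the transition state of the methyl member, C7-C9 and C9-N6 are about equally far along.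

What charge sits on the substituted carbon? The calculation finds that the charge on C9 at the transition state of the methyl member, 0.29 e, is more positive than that at the transition state of the hydrogen member, 0.14 e. And on its new partner? There the charge on N6 at the transition state of the hydrogen member, -0.27 e, is more positive than that at the transition state of the methyl member, -0.30 e. For the remaining quantities, the two members are about the same in the mean share of their change in bond order that the three forming and breaking bonds have made, the charge on C7, the charge on C5 and the synchronicity, all at the transition state.

One question is left for you: what does the product side cost? The calculation finds that the reaction energy in electronic energy at B3LYP-D3/TZVP in the gas phase (between the molecules of the two sides, each as the data set optimised it on its own) for the hydrogen member, 34.7 kcal/mol, and that for the methyl member, 33.8 kcal/mol, are about the same.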